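`c12cccc(c1c[cH:5][c:7](-[c:4]1[c:3](c(c[o:1]1)C)[CH2:2]Br)[c:6]2O[CH3:9])CC`

We start at the single bond C7-C4, the one link between the two ring systems, and we watch it turn. Here is the molecule: `c12cccc(c1c[cH:5][c:7](-[c:4]1[c:3](c(c[o:1]1)C)[CH2:2]Br)[c:6]2O[CH3:9])CC`. On one side of that bond we have a naphthalene, and on the other a furan joined through C4, its carbon beside O1. Geometries and energies were produced by a neural network potential named OrbMol v2. The far ring of the naphthalene carries an ethyl group, the furan carries a methyl group on the carbon beside C3, and a bromine sits on the carbon attached to C3. The step is a biaryl-type turn through the plane. We now look at what flanks the bond on each side. Around C7-C4, C5 bears a hydrogen, C6 bears a methoxy group, O1 is bare and C3 bears a methylene carbon. Going through the plane brings C6 past O1 and C5 past C3. The drawing stops there and leaves us with questions. How far from one plane do the rings stand at each point along the path? How tight do the two edges get as the rings pass? Do the bond and the angle beside it respond? What does the passage cost, and do the two ends lie level? We take the shape first, in order along the path. At the transition state the twist of one ring against the other comes to 7°; it is about 50° in the form it leaves and about 55° in the form it reaches. At the transition state the torsion angle C6-C7-C4-C3 comes to 173°. Next we check the bond and the angle at C4. C7-C4 keeps the value 1.47 Å from start to end. The angle C7-C4-C3 reads 134° at the transition state, against 131° in the form it leaves and 132° in the form it reaches. Then we walk along both edges of the passing rings. On the edge where C6 faces O1, the closest contact at the saddle point is H9···O1 at 2.55 Å. On the edge where C5 faces C3, the closest contact at the saddle point is H5···H2 at 1.92 Å. Those are the geometries. The potential was built to copy ωB97M-V/def2-TZVPD. Now we write the energies on the board. Barriers count from the starting minimum, in gas-phase electronic energy. We put down a 4.8 kcal/mol barrier for this passage. A single initial conformer underlies the barrier. The end lies at 0.5 kcal/mol against the start, which counts as level. We keep one limit in view as we finish. A second flat form, C6 beside C3, was left out.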